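The question: which bonds change when the nitrone and the nitrile of this step react, and what barrier does the step have? The nitrone `C/[CH:1]=[N+:5](/C)[O-:4]` carries a methyl group and a hydrogen on C1, and a second methyl group on N5. The nitrile `CCN(C)[C:6]#[N:2]` has C6 joined to N2 by a triple bond and, on its other side, to an amino nitrogen that bears one ethyl and one methyl group. The product as drawn is `CCN(C)[C:6]1=[N:2][C@@H:1](C)[N:5](C)[O:4]1`. As drawn, from left to right, this step is a 1,3-dipolar cycloaddition of a nitrone to a nitrile.

In the nitrone, C1 and N5 share a double bond, N5 bears the formal positive charge and O4 the formal negative charge, so C1, N5 and O4 make up the three-atom chain that reacts. In the nitrile, N2 carries no substituent, and the amino nitrogen is the one substituent on C6. Two bonds form: C1-N2 joins the carbon end of the nitrone to the nitrogen end of the nitrile, and O4-C6 joins the oxygen end of the nitrone to the carbon end of the nitrile. C1-N5 drops to a single bond, and N2-C6 goes from a triple bond to a double bond. The product holds every atom of both reactants, in a new five-membered ring that runs through C6, N2, C1, N5 and O4. C1 now bears its hydrogen, its methyl group, N2 and N5, and it is a stereocentre. N5 bears its methyl group and no formal charge, O4 has no formal charge, and C6 bears the amino nitrogen.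

Gas phase, electronic energies, barriers from the separated molecules; the geometries come from B3LYP-D3(BJ)/def2-SVP. At B3LYP-D3(BJ)/def2-SVP this step's barrier is 6.0 kcal/mol, at B3LYP-D3(BJ)/def2-TZVP 11.8 kcal/mol: a move by +5.8 kcal/mol. Its class, 36 steps computed alike, has a median of +4.7 kcal/mol for that change, with eight of ten from +4.1 kcal/mol to +5.8 kcal/mol: this step lies at the upper edge of that span. The barrier at B3LYP-D3(BJ)/def2-SVP with the class's median added came within 1.1 kcal/mol of the barrier at B3LYP-D3(BJ)/def2-TZVP in eight of ten or more of these steps: allow for as much on a next step of the class. For this step too the sum came within the allowance: 10.7 kcal/mol, 1.1 kcal/mol from its barrier at B3LYP-D3(BJ)/def2-TZVP; with nothing added the two barriers lie 5.8 kcal/mol apart; this step is one of the 36 steps counted.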